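`CC(C)O[C:7](/[CH:2]=[N:3]/C)=[N+:4]=[N-:5]`

The bond to be made is N3-N5, and no pair of atoms has to lose its bond, in the reaction `CC(C)O[C:7](/[CH:2]=[N:3]/C)=[N+:4]=[N-:5]>>CC(C)O[c:7]1[cH:2][n:3](C)[n:5][n:4]1`. As drawn, from left to right, this step is a ring closure of an alpha-diazoimine to a 1,2,3-triazole. On the left stands an open chain with no ring in it. Its diazo unit runs from C7 through N4 to N5, drawn with two double bonds in a row, a formal positive charge on N4 and a formal negative charge on N5. C7 is joined by a single bond to C2 and carries an isopropoxy group through its oxygen. C2 bears one hydrogen and is joined by a double bond to N3, the nitrogen of the imine unit, and N3 carries a methyl group. On the right stands a neutral triazole, a five-membered ring of two carbons and three nitrogens. The new bond N3-N5 closes this ring, whose atoms run C7, C2, N3, N5, N4. N3-C2 drops to a single bond. C2-C7 rises to a double bond, and C7-N4 drops to a single bond. Neither N4 nor N5 bears a substituent in the product. Only the level of the energy changes: the geometries are those of B3LYP-D3(BJ)/def2-SVP; each reaction energy is taken between the reactant and the product, each at its lowest located minimum; the comparison is of electronic energies in the gas phase. This step's reaction energy is -31.9 kcal/mol at B3LYP-D3(BJ)/def2-SVP and -28.8 kcal/mol at B3LYP-D3(BJ)/def2-TZVP: a shift of +3.1 kcal/mol. For this class (92 counted steps), the median shift is +2.3 kcal/mol and eight of ten fall between +1.9 kcal/mol and +2.8 kcal/mol; this step, one of those counted, lies over that span. For a further step of this class, the class's rule gives its reaction energy at B3LYP-D3(BJ)/def2-TZVP as the one at B3LYP-D3(BJ)/def2-SVP plus 2.3 kcal/mol, give or take 0.5 kcal/mol, that span's farthest reach from its median; such a margin covers the move from one level to the other and says nothing of the error left at the second. For this step the rule yields -31.9 kcal/mol plus 2.3 kcal/mol, that is -29.6 kcal/mol, where B3LYP-D3(BJ)/def2-TZVP gives -28.8 kcal/mol; the difference, 0.8 kcal/mol, is outside the margin.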